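Two bonds have to be made in `COC[C:4]#[N+:5][S-:1].Fc1cccc([CH:9]=[O:2])c1>>COC[C:4]1=[N:5][S:1][O:2][C@@H:9]1c1cccc(F)c1`: C4-C9 and S1-O2. C4 carries the methoxymethyl group and is bonded to N5, which carries S1; C9 is the carbonyl carbon of the aldehyde, with O2 on it and a fluorophenyl ring beside it. Nothing is severed outright: C9-O2 drops to a single bond, and C4-N5 is drawn triple on the left and double on the right. The product carries a five-membered ring. The step drawn here, read from left to right, is a 1,3-dipolar cycloaddition of a nitrile sulfide to a carbonyl group. This way round is one of two ways in which these two partners could add; calculation alone does not settle which way such partners take in an experiment.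

How high is the saddle point that joins these structures, and which number deserves the name barrier? What happens to that number as the kind of energy changes, and what happens as the zero of the count moves from the separated molecules to their complex?

The setting, unless another is named: electronic energy, ωB97M-V/def2-TZVP//B3LYP-D3(BJ)/def2-SVP, the gas phase, with a barrier measured from the separated molecules. The bare starting figure for the step is a barrier of 15.0 kcal/mol in electronic energy above the separated molecules at ωB97M-V/def2-TZVP//B3LYP-D3(BJ)/def2-SVP in the gas phase. Zero-point energy brings a barrier of 16.0 kcal/mol in electronic energy with zero-point energy above the separated molecules at ωB97M-V/def2-TZVP//B3LYP-D3(BJ)/def2-SVP in the gas phase. Enthalpy brings a barrier of 15.4 kcal/mol in enthalpy above the separated molecules at ωB97M-V/def2-TZVP//B3LYP-D3(BJ)/def2-SVP in the gas phase. The step in harmonic free energy has a barrier of 29.6 kcal/mol in free energy (harmonic, 1 atm) above the separated molecules at ωB97M-V/def2-TZVP//B3LYP-D3(BJ)/def2-SVP in the gas phase.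

The treatment of low modes after Grimme gives each vibration an entropy between that of a harmonic oscillator and that of a free rotor, nearer the rotor the softer the vibration, while zero-point energy and enthalpy stay harmonic. This treatment leads to a barrier of 30.5 kcal/mol in free energy (low modes after Grimme, 1 atm) above the separated molecules at ωB97M-V/def2-TZVP//B3LYP-D3(BJ)/def2-SVP in the gas phase. The other standard state brings a barrier of 27.7 kcal/mol in free energy (harmonic, 1 M) above the separated molecules at ωB97M-V/def2-TZVP//B3LYP-D3(BJ)/def2-SVP in the gas phase. The final entry in the series is a barrier of 28.6 kcal/mol in free energy (low modes after Grimme, 1 M) above the separated molecules at ωB97M-V/def2-TZVP//B3LYP-D3(BJ)/def2-SVP in the gas phase.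

The count can also begin at the complex that the two molecules form. From that minimum the calculation reaches a barrier of 20.9 kcal/mol in electronic energy above the complex of the two partners at ωB97M-V/def2-TZVP//B3LYP-D3(BJ)/def2-SVP in the gas phase. The same saddle point in free energy stands at a barrier of 23.2 kcal/mol in free energy (low modes after Grimme, 1 M) above the complex of the two partners at ωB97M-V/def2-TZVP//B3LYP-D3(BJ)/def2-SVP in the gas phase. How far apart do the two zeros lie? Counted from the complex of the two partners the barrier in electronic energy at B3LYP-D3(BJ)/def2-SVP in the gas phase is 8.4 kcal/mol higher than counted from the separated molecules. Keep basis-set superposition in mind: with a double-zeta basis, partners that sit close use each other's basis functions, so the complex and the saddle point both come out a few kcal/mol too low relative to the separated molecules.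

What remains is where the step leads. The step has a reaction energy that comes to -17.9 kcal/mol in electronic energy between the minima at the two ends of the path at ωB97M-V/def2-TZVP//B3LYP-D3(BJ)/def2-SVP in the gas phase. The step shows a reaction energy that comes to -4.0 kcal/mol in electronic energy between the minima at the two ends of the path at B3LYP-D3(BJ)/def2-SVP in the gas phase.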